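The forecaster saw the two drawn structures, `[CH2:7]=[C:2](C)[O:8][CH2:3]/[CH:5]=[CH:6]/c1cccnc1` and `C=C[C@@H](CC(C)=O)c1cccnc1`, the list of bonds that change, and the note that the reacting atoms form a boat-shaped ring of six atoms at the transition state. It saw no energy, no length and no bond order.

What do the drawings alone say? O8 links the isopropenyl carbon C2 to the allylic methylene C3. The pyridyl ring sits on C6, and C7 is the methylene end of the isopropenyl group. C7-C6 forms, and O8-C3 breaks. C2 ends as a ketone carbon that keeps its methyl group, and C3 ends as the terminus of a vinyl group.

How high would the climb be? The forecaster reasoned that the methyl group on C2 would help the developing carbonyl a little. It thought that the pyridyl ring could spread out the character building on C6, but that the conjugation given up on the way to the product would cost something. The boat was expected to lie above a chair arrangement, so the forecaster expected a barrier raised accordingly.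

What should the two bonds look like at the top? The forecaster argued that the pyridyl ring and the boat would both push the geometry toward a dissociative form. O8-C3 should then be clearly stretched, and C7-C6 was expected to remain long. The forecaster judged that breaking and making would each stand near the middle of their course, so it guessed a central transition state.

Now the geometry of the optimised saddle point. The forming bond appears with C7-C6 measuring 2.44 Å at the transition state, against C7-C6 measuring 1.55 Å at the product end of the path. For this distance, the blind forecast of 2.30 Å for C7-C6 at the transition state came out 0.14 Å too short, which counts as a hit.

The breaking bond comes next. It starts with O8-C3 measuring 1.42 Å at the reactant end of the path, and the saddle point has O8-C3 measuring 2.01 Å at the transition state. The forecast of 1.95 Å for O8-C3 came out 0.06 Å too short, which counts as a hit.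

How far have the two bonds come? A convention is needed here: charges are IAO charges and bond orders are Wiberg bond orders in the IAO basis, at B3LYP-D3(BJ)/def2-SVP. In these terms O8-C3 has made 62% of its change in bond order at the transition state, while C7-C6 has made 28% of its change in bond order. Bond making is thus less far along than the forecaster guessed in placing each bond near the middle of its course. Also, on average the two forming and breaking bonds stand at 45% of their change in bond order. On the place of the saddle point along the path, the blind forecast that the transition state would be central holds: the transition state is central.

The energy remains. Throughout, energies are given in electronic energy at PBE0-D3(BJ)/def2-SVP//B3LYP-D3(BJ)/def2-SVP in the gas phase, unless something else is named, and a barrier is counted from the minimum at the reactant end of the path. The calculation finds a reaction energy of -14.2 kcal/mol in electronic energy between the minima at the two ends of the path at PBE0-D3(BJ)/def2-SVP//B3LYP-D3(BJ)/def2-SVP in the gas phase. The climb to the boat comes out as a barrier of 32.2 kcal/mol in electronic energy above the minimum at the reactant end of the path at PBE0-D3(BJ)/def2-SVP//B3LYP-D3(BJ)/def2-SVP in the gas phase. As to that height, the blind forecast of 32.0 kcal/mol for the barrier in electronic energy above the minimum at the reactant end of the path at PBE0-D3(BJ)/def2-SVP//B3LYP-D3(BJ)/def2-SVP in the gas phase came out 0.2 kcal/mol too low, which counts as a hit.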